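Question: which number is the barrier of the step `CCC/[C:5](C)=[S+:3]/[O-:6].COC(=O)C[C:9]#[CH:1]>>CCC[C@:5]1(C)[S:3][O:6][CH:1]=[C:9]1CC(=O)OC`, and how far does that number move with the kind of energy and the level of theory?

C5 carries a methyl and a propyl group and is double-bonded to S3, which bears O6; S3 has a formal positive charge and O6 a formal negative charge. C1 is the terminal alkyne carbon with its hydrogen, and C9, its triple-bonded neighbour, carries a methylene group linked to a methyl ester group. The new bonds C5-C9 and O6-C1 close a ring of five atoms: C5, S3, O6, C1 and C9. C5-S3 drops to a single bond. C9-C1 is a double bond in the product. The step drawn here, read from left to right, is a 1,3-dipolar cycloaddition of a sulfine (a thiocarbonyl oxide) to an alkyne.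

How high is the saddle point of this step, and what becomes of that height as the kind of energy and then the level change? Barriers are counted from the separated molecules; unless something else is named they are given in electronic energy, in the gas phase, at ωB97M-V/def2-TZVP//B3LYP-D3(BJ)/def2-SVP. On that footing the step has a barrier of 25.5 kcal/mol in electronic energy above the separated molecules at ωB97M-V/def2-TZVP//B3LYP-D3(BJ)/def2-SVP in the gas phase.

Where does the saddle point stand in each of the other kinds of energy? With zero-point energy included, the step carries a barrier of 27.2 kcal/mol in electronic energy with zero-point energy above the separated molecules at ωB97M-V/def2-TZVP//B3LYP-D3(BJ)/def2-SVP in the gas phase. Turning to enthalpy, the step has a barrier of 26.5 kcal/mol in enthalpy above the separated molecules at ωB97M-V/def2-TZVP//B3LYP-D3(BJ)/def2-SVP in the gas phase. In free energy, the harmonic treatment yields a barrier of 40.7 kcal/mol in free energy (harmonic, 1 atm) above the separated molecules at ωB97M-V/def2-TZVP//B3LYP-D3(BJ)/def2-SVP in the gas phase. A different treatment of the low modes yields a barrier of 41.4 kcal/mol in free energy (low modes after Grimme, 1 atm) above the separated molecules at ωB97M-V/def2-TZVP//B3LYP-D3(BJ)/def2-SVP in the gas phase.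

The standard state of a free energy for dissolved species is the fixed concentration at which each species is taken to be present. On that standard state, the harmonic treatment yields a barrier of 38.8 kcal/mol in free energy (harmonic, 1 M) above the separated molecules at ωB97M-V/def2-TZVP//B3LYP-D3(BJ)/def2-SVP in the gas phase. The treatment of the low modes named above yields a barrier of 39.5 kcal/mol in free energy (low modes after Grimme, 1 M) above the separated molecules at ωB97M-V/def2-TZVP//B3LYP-D3(BJ)/def2-SVP in the gas phase.

What do other levels give for the same structures? On the geometries optimised at B3LYP-D3(BJ)/def2-SVP, the saddle point's and those of the minima on both sides, the barrier in electronic energy above the separated molecules in the gas phase comes to 14.6 kcal/mol at B3LYP-D3(BJ)/def2-SVP, 23.6 kcal/mol at B3LYP/6-31G(d), 13.9 kcal/mol at B3LYP-D3(BJ)/6-31G(d), 17.9 kcal/mol at M06-2X/6-31G(d) and 25.5 kcal/mol at ωB97M-V/def2-TZVP. Set against the level of the geometry itself, going from B3LYP-D3(BJ)/def2-SVP to B3LYP/6-31G(d)//B3LYP-D3(BJ)/def2-SVP, in electronic energy in the gas phase, raises the barrier, counted from the separated molecules, by 9.0 kcal/mol. In the same comparison, going from B3LYP-D3(BJ)/def2-SVP to B3LYP-D3(BJ)/6-31G(d)//B3LYP-D3(BJ)/def2-SVP, in electronic energy in the gas phase, moves the barrier, counted from the separated molecules, by 0.7 kcal/mol, which counts as about the same. Likewise, going from B3LYP-D3(BJ)/def2-SVP to M06-2X/6-31G(d)//B3LYP-D3(BJ)/def2-SVP, in electronic energy in the gas phase, raises the barrier, counted from the separated molecules, by 3.3 kcal/mol.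

Where does the step lead?

The step ends with a reaction energy of -40.9 kcal/mol in electronic energy between the minima at the two ends of the path at ωB97M-V/def2-TZVP//B3LYP-D3(BJ)/def2-SVP in the gas phase. The same step shows a reaction energy of -49.1 kcal/mol in electronic energy between the minima at the two ends of the path at B3LYP-D3(BJ)/def2-SVP in the gas phase.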